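I begin with what the forecaster could see. It had the structures and the bonds that change. It had no number of any kind. So I look at the drawing first: `c1(Cl)ccc(cc1)CNC(=O)c1ncc2c([c:3]1[O-:1])cccc2.C[CH2:7][Br:5]>>c1(C(NCc2ccc(Cl)cc2)=O)ncc2ccccc2[c:3]1[O:1][CH2:7]C.[Br-:5]`

What happens here is a substitution of halide by an aryloxide.

I read the drawing atom by atom. In the substrate, O1 sits on the ring carbon C3 and bears the negative charge. The ring carbon next to C3 carries an amide, and the amide nitrogen carries a chlorobenzyl group. The ring nitrogen stands beside the amide-bearing carbon. In the bromoethane, the methylene carbon C7 holds Br5. One bond forms: O1-C7. One bond breaks: C7-Br5. In the product O1 is bonded to C3 and C7, and Br5 stands alone as bromide.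

Now the forecaster's line of thought. The forecaster reasoned that the charge on O1 would spread into the fused rings. It reasoned that the ring nitrogen and the amide carbonyl would draw off more of that charge. The forecaster expected the amide hydrogen to steady the anion from close by. That support should weaken at the saddle point. The forecaster concluded that such a tamed anion should put the electronic energy of the saddle point above the separated partners. The forecaster argued that joining two molecules into one should add a free-energy cost on top. It reasoned its way from these two items to a figure for the barrier. The forecaster judged that a weak nucleophile should give a fairly central transition state. From that picture the forecaster inferred a length for each of the two changing bonds.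

Now I turn to the calculation. Behind the coordinates and energies stands a neural network potential, OrbMol v2. Values are gas-phase free energy (Grimme's treatment of low modes, 1 atm and 298 K), counted from the isolated molecules, unless said otherwise.

My first question is the height. The calculation shows a barrier that comes to 17.6 kcal/mol. The blind guess of 19.0 kcal/mol for the barrier ended up 1.4 kcal/mol too high. The path was traced from a single initial conformer.

I note the balance of the two sides as well: this step has a 1.0 kcal/mol reaction energy between the separate, relaxed molecules of both sides.

Geometry is next. Bond orders (Wiberg) and charges were computed with GFN2-xTB. At the saddle point I read O1-C7-Br5 at 165° at the saddle. The bond from O1 to the ring shows a bond order of 1.40 for C3-O1 in the transition state. Now the two partners. The substrate has given up charge at the saddle point, and the bromoethane has taken up charge at the saddle point.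

I take the breaking bond now. The reactant has C7-Br5 of length 1.98 Å at the path's start. The saddle point has a bond order of 0.51 for C7-Br5 in the transition state and C7-Br5 at 2.49 Å at the saddle. The forecast of 2.40 Å for C7-Br5 turned out 0.09 Å too short.

The new bond remains. The product has an O1-C7 length of 1.46 Å at the product end. At the saddle point I find a bond order of 0.30 for O1-C7 in the transition state and O1-C7 at 2.05 Å at the saddle. The forecast of 2.00 Å for O1-C7 proved 0.05 Å too short. The potential aims to copy ωB97M-V/def2-TZVPD. In a polar solvent, which stabilises the halide ion, such an alkylation as a rule runs downhill; the uphill reaction energy holds for the gas phase.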